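`C[NH:9]/[C:5](N)=[N:1]\[C:2]#N`

Which bonds have to be made and broken among N1, C2, C5 and N9 in `C[NH:9]/[C:5](N)=[N:1]\[C:2]#N>>C[NH:9][C:2]#N.N[C:5]#[N:1]`? In this step a carbon-nitrogen bond forms, two carbon-nitrogen bonds break and a carbon-nitrogen double bond becomes a triple bond; the steps of its class, steps that start from one molecule, taken from a public data set and computed anew, all share this pattern of bonds between the same elements. The sorting looks at the changing bonds and at which of them share an atom, at nothing beyond in the molecule; the members hold up to 9 non-hydrogen atoms.

What is the reactant? It is one open-chain molecule, a guanidine whose central carbon C5 bears three nitrogens: N9, which carries a methyl group and one hydrogen; an unlabelled amino group; and N1, joined to C5 by a double bond. N1 carries the cyano group through its carbon C2, and that carbon holds a triple bond to an unlabelled nitrogen. Across the C5-N1 double bond, as drawn, N9 and C2 stand on the same side.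

Which atoms change partners? N9 exchanges C5 for C2 as its neighbour: N9-C2 forms, N9-C5 and N1-C2 break, and C5-N1 rises to a triple bond. At the saddle point N9, C5, N1 and C2 make up a ring of four atoms.

What comes out? Two molecules, each with a cyano group. In one, N9 now bears the cyano carbon C2 beside its methyl group and hydrogen. In the other, C5 bears the amino group and a triple bond to N1, which now ends the chain.

The geometries come from B3LYP-D3(BJ)/def2-SVP; the barriers, electronic energies in the gas phase, count from the minimum at the reactant end of the path. From B3LYP-D3(BJ)/def2-SVP to ωB97M-V/def2-TZVP this step's barrier goes from 91.8 kcal/mol to 89.6 kcal/mol: by -2.2 kcal/mol. That move has a median of -2.5 kcal/mol in its class (36 steps computed alike) and runs from -4.3 kcal/mol to +1.8 kcal/mol in eight of ten: this step lies inside that span. Here the allowance outweighs the class's median move, -2.5 kcal/mol; for a next step computed alike expect the barrier at ωB97M-V/def2-TZVP within 4.3 kcal/mol of its barrier at B3LYP-D3(BJ)/def2-SVP plus the class's median: in the class itself that held for eight of ten or more of the steps. Left as it stands, this step's 91.8 kcal/mol at B3LYP-D3(BJ)/def2-SVP lies 2.2 kcal/mol from its barrier at ωB97M-V/def2-TZVP; adding the median gives 89.3 kcal/mol and leaves 0.3 kcal/mol: within the allowance. The 36 steps counted include this step.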